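How do the bonds change in `CC(=O)[N-:6]/[N+:5](C)=[N:2]/C.c1csc([C:8]#[CH:7])c1>>CC(=O)[N:6]1[N:5](C)[N:2](C)[CH:7]=[C:8]1c1cccs1`, and how high is the barrier of this step?

Two bonds have to be made: N2-C7 and N6-C8. Nothing has to be broken outright, but two existing bonds change their order: N2-N5 drops to a single bond, and C7-C8 drops to a double bond. As drawn, from left to right, this step is a 1,3-dipolar cycloaddition of an azimine to an alkyne.

Let us take the two partners in turn. The azimine `C/[N:2]=[N+:5](\C)[N-:6]C(C)=O` is an open chain of three nitrogens, N6, N5 and N2. N5, in the middle, carries a formal positive charge and a methyl group, and a double bond joins it to N2. N2, at one end of the chain, carries a second methyl group. N6, at the other end, carries a formal negative charge and an acetyl group, attached through its carbonyl carbon. The two ends of the chain, N2 and N6, are the atoms that receive the new bonds.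

The alkyne `[CH:7]#[C:8]c1cccs1` has its triple bond between C7 and C8. C7 is the terminal carbon and carries a hydrogen. C8 carries a thiophene ring, attached through the ring carbon next to sulfur. As drawn, N2 bonds to the hydrogen-bearing carbon, and N6 bonds to the carbon with the thiophene ring.

New in the product `CC(=O)[N:6]1[C:8](c2cccs2)=[CH:7][N:2](C)[N:5]1C` is a five-membered ring of N6, N5, N2, C7 and C8, with no formal charges. N6 keeps its acetyl group, N5 and N2 their methyl groups, C7 its hydrogen and C8 its thiophene ring.

Geometries from B3LYP-D3(BJ)/def2-SVP; on them electronic energies in the gas phase, barriers from the separated molecules. This step's barrier reads 5.9 kcal/mol at B3LYP-D3(BJ)/def2-SVP and 14.8 kcal/mol at ωB97M-V/def2-TZVP, a move by +8.9 kcal/mol. Over 255 steps of the class, computed alike, that change has a median of +6.0 kcal/mol; its middle eight tenths run from +3.8 kcal/mol to +7.3 kcal/mol: this step lies over the upper end of that span. For a next step of this class computed alike: add the class's median to the barrier at B3LYP-D3(BJ)/def2-SVP and allow for 2.2 kcal/mol: so near the sum came to the barrier at ωB97M-V/def2-TZVP in eight of ten or more of these steps. Tried on this step: 11.9 kcal/mol expected, 14.8 kcal/mol found at ωB97M-V/def2-TZVP: off by 2.9 kcal/mol, outside the allowance.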